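`CO[C:8]1=[C:4](c2ccccn2)[CH2:9][N:3]=[N:7][CH2:5]1`

Student: What does swapping the 2-pyridyl group on C4 for a trimethylsilyl group do to the loss of nitrogen from this ring?

Tutor: The one change is the group on C4: `CO[C:8]1=[C:4](c2ccccn2)[CH2:9][N:3]=[N:7][CH2:5]1` carries a 2-pyridyl group there, `CO[C:8]1=[C:4]([Si](C)(C)C)[CH2:9][N:3]=[N:7][CH2:5]1` a trimethylsilyl group, and nothing else differs. Both molecules are six-membered rings. C8 bears the methoxy group and is double-bonded to C4, C9 and C5 are the two methylene carbons, and a double bond joins N3 and N7. Now read the step from the drawing. C9-N3 and C5-N7 break, and nitrogen leaves. C9-C4 rises to a double bond, C8-C5 rises to a double bond, N3-N7 rises to a triple bond, and C4-C8 drops to a single bond. The varied group therefore stands on an atom that keeps all its neighbours while two of its bonds change, and directly next to C9, which loses its bond to N3.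

That leaves several open questions. How high is the barrier with each group? How far has each breaking bond come at the transition state? How evenly do the two bonds break? Where does the step end?

Start with the barrier. Unless something else is named, an energy here is an electronic energy at ωB97M-V/def2-TZVP on geometries from B3LYP-D3(BJ)/def2-SVP in the gas phase, and a barrier is counted from the reactant at its lowest located minimum. The calculation finds that from the 2-pyridyl member to the trimethylsilyl member the barrier in electronic energy above the reactant at its lowest located minimum at ωB97M-V/def2-TZVP//B3LYP-D3(BJ)/def2-SVP in the gas phase goes down by 1.1 kcal/mol, from 13.7 kcal/mol to 12.6 kcal/mol.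

Next, look at each transition state. The bond orders are of Wiberg's kind, in the IAO basis, at B3LYP-D3(BJ)/def2-SVP. The group on C4 stands one bond from C9, and C9 carries C9-N3. The next bond to ask about is C9-N3. How far has it come, and where do the two breaking bonds stand as a pair? The two members are about the same in the mean share of their change in bond order that the two breaking bonds have made and the share of its change in bond order that C9-N3 has made, all at the transition state. Placed along the path, the transition state is early in both members.

Then take the other breaking bond. Its carbon, C5, is two bonds from C4, with C8 between them. How far has C5-N7 come in each member? C5-N7 has made 46% of its change in bond order at the transition state of the 2-pyridyl member, while C5-N7 has made 41% of its change in bond order at the transition state of the trimethylsilyl member.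

How evenly do the two breaking bonds change? The measure for that is the synchronicity, and the synchronicity at the transition state of the 2-pyridyl member, 0.78, is smaller than that at the transition state of the trimethylsilyl member, 0.89.

Where does the step end? Each member ends as a diene and free nitrogen, and in the calculation the reaction energy in electronic energy between the separate, relaxed molecules of the two sides at ωB97M-V/def2-TZVP//B3LYP-D3(BJ)/def2-SVP in the gas phase for the 2-pyridyl member, -38.1 kcal/mol, and that for the trimethylsilyl member, -37.7 kcal/mol, are about the same.

Finally, take a last look at the barriers, now at the level of the geometries: the barrier in electronic energy above the reactant at its lowest located minimum at B3LYP-D3(BJ)/def2-SVP in the gas phase for the 2-pyridyl member, 10.5 kcal/mol, is higher than that for the trimethylsilyl member, 9.2 kcal/mol.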